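`[CH2:3]=[N+:7]=[N-:4].CC(C)[C:9](C)=[CH2:8]`

The ring in which the bonds change has five atoms: C3, N7 and N4 from one molecule, C8 and C9 from the other. The whole reaction as drawn is `[CH2:3]=[N+:7]=[N-:4].CC(C)[C:9](C)=[CH2:8]>>CC(C)[C@@:9]1(C)[N:4]=[N:7][CH2:3][CH2:8]1`. C3, N7 and N4 belong to diazomethane, `[CH2:3]=[N+:7]=[N-:4]`. Its carbon, C3, carries two hydrogens and is double-bonded to the central nitrogen N7, which bears a formal positive charge; the terminal nitrogen N4 bears a formal negative charge, and the molecule as a whole is neutral. The other molecule is the alkene `CC(C)[C:9](C)=[CH2:8]`. Its double bond joins C8, a methylene end with two hydrogens, to C9, which carries a methyl group and an isopropyl group. Both carbon substituents of the alkene therefore stand on C9, and diazomethane brings none.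

In the one step drawn, the C3-C8 bond forms between the diazo carbon and the methylene end of the alkene, and the N4-C9 bond forms between the terminal nitrogen and the substituted alkene carbon. C3-N7 drops to a single bond, and C8-C9 drops to a single bond. N7-N4 is drawn as a double bond in diazomethane and in the product alike.

The product is the pyrazoline `CC(C)[C@@:9]1(C)[N:4]=[N:7][CH2:3][CH2:8]1`, with no formal charges. Its five-membered ring runs C9, N4, N7, C3, C8 and back to C9, and its one double bond lies between the two nitrogens. C3 and C8 are neighbouring methylene groups of the ring. The methyl and isopropyl groups both remain on C9, now a quaternary ring carbon bonded to N4 and C8. With four different groups on it, C9 is a stereocentre, drawn here in one configuration.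

As drawn, this reaction is a 1,3-dipolar cycloaddition of a diazo compound to an alkene; a card of that class is counted over 55 such reactions that we have computed ourselves, each with a path that joins its two ends; all of them are computed here along the path that bonds the substituted carbon of the alkene to the nitrogen end of the dipole, pair a diazo compound with a 1,1-disubstituted alkene, and vary in the group on the diazo carbon and in the second group on the carbon that bears a methyl group. Energies are electronic energies at ωB97M-V/def2-TZVP//B3LYP-D3(BJ)/def2-SVP in the gas phase; a barrier counts from the separated molecules. Eight of ten barriers of the card lie between 11.4 kcal/mol and 22.4 kcal/mol; the median is 16.9 kcal/mol. The card's test on itself: each member is left out in turn and given the median of the others; the mean absolute error is 3.8 kcal/mol, and 31% of the estimates lie within two kcal/mol. The card's estimate for this reaction, made without it, comes to 16.7 kcal/mol. The barrier from the calculation itself is 17.4 kcal/mol. This barrier lies inside the span in which eight of ten of the card's barriers lie. The estimate missed by 0.7 kcal/mol, too low; that is smaller than the card's mean error of 3.8 kcal/mol. At the saddle point, C3-C8 measures 2.11 Å to 2.24 Å in eight of ten of the card's reactions, 2.19 Å by the card's estimate and 2.25 Å in the calculation; N4-C9 measures 2.21 Å to 2.47 Å in eight of ten of the card's reactions, 2.32 Å by the card's estimate and 2.33 Å in the calculation. By how far its bonds have changed, this is an early transition state.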